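`Br/[CH:3]=[CH:8]/[CH:4]=[CH2:1].CC(=O)/[CH:6]=[CH:7]/C(F)(F)F`

On the dienophile `CC(=O)/[CH:6]=[CH:7]/C(F)(F)F`, both reacting carbons bear a group: C6 carries the acetyl group and C7 carries the trifluoromethyl group. On the diene, C1 is an unsubstituted methylene end, and C3, at the other terminus, bears the group that varies. The diene appears as `C=C/C=C/Br` in the bromo member, `C=C/C=C/F` in the fluoro member, `C=C/C=C/[N+](=O)[O-]` in the nitro member and `C=C/C=C/Cl` in the chloro member. The reaction as drawn for the bromo member displays the change that all four share: `Br/[CH:3]=[CH:8]/[CH:4]=[CH2:1].CC(=O)/[CH:6]=[CH:7]/C(F)(F)F>>CC(=O)[C@H:6]1[CH2:1][CH:4]=[CH:8][C@H:3](Br)[C@@H:7]1C(F)(F)F`.

Two bonds form, C1-C6 and C3-C7, and they close a six-membered ring. C1-C4, C8-C3 and C6-C7 drop to single bonds, and C4-C8 rises to a double bond. The varied group therefore stands directly on a reacting atom. In the product, C3 is bonded to C7. The varied group and the trifluoromethyl group stand on neighbouring ring carbons there.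

As drawn, the members fall into two sets. In the bromo, fluoro and chloro members, a single halogen atom is bonded to C3. In the nitro member, C3 is bonded to a nitrogen atom with a formal positive charge, and that nitrogen carries two oxygen atoms, one of them with a formal negative charge.

The forecaster reasoned that the acetyl group and the trifluoromethyl group would both pull density out of the C6-C7 double bond and that the diene would supply the electrons. It expected the barrier to depend on how well the group on C3 would keep the diene electron-rich. The forecaster argued that the nitro group would drain the diene and would leave both reacting molecules electron-poor, and it expected the highest barrier there. The forecaster reasoned that each halogen would withdraw by induction and would give back some density through its lone pairs. The forecaster judged that fluorine would withdraw most strongly and, mistakenly, that its tightly bound lone pairs would mix least well with the carbon framework; among the halogens, fluorine's lone pairs in fact overlap best with a carbon π system. Chlorine should withdraw less, and bromine should withdraw least and should have the most polarizable lone pairs. The forecaster expected that the barriers would rise from the bromo member through the chloro member and the fluoro member to the nitro member.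

From here on the account rests on the calculation: what follows is electronic energy at ωB97M-V/def2-TZVP on geometries from B3LYP-D3(BJ)/def2-SVP in the gas phase wherever nothing else is named, with each barrier counted from the separated molecules. The blind forecast that the barriers would rise in the order the bromo member, the chloro member, the fluoro member and the nitro member does not hold: in rising order of the barrier in electronic energy above the separated molecules at ωB97M-V/def2-TZVP//B3LYP-D3(BJ)/def2-SVP in the gas phase: the fluoro member, 14.7 kcal/mol; the chloro member, 15.9 kcal/mol, and the bromo member, 16.0 kcal/mol, and the nitro member, 16.5 kcal/mol, about the same. The spread across the series comes to a range of 1.8 kcal/mol between the lowest and the highest value of the barrier in electronic energy above the separated molecules at ωB97M-V/def2-TZVP//B3LYP-D3(BJ)/def2-SVP in the gas phase in the series.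

Which other quantity changes from member to member alongside the barrier? Take the overall reaction energy. Forming the ring carries a reaction energy for the bromo member of -48.1 kcal/mol in electronic energy between the separate, relaxed molecules of the two sides at ωB97M-V/def2-TZVP//B3LYP-D3(BJ)/def2-SVP in the gas phase. Beside it stands a reaction energy for the fluoro member of -48.7 kcal/mol in electronic energy between the separate, relaxed molecules of the two sides at ωB97M-V/def2-TZVP//B3LYP-D3(BJ)/def2-SVP in the gas phase. The calculation then assigns a reaction energy for the nitro member of -46.1 kcal/mol in electronic energy between the separate, relaxed molecules of the two sides at ωB97M-V/def2-TZVP//B3LYP-D3(BJ)/def2-SVP in the gas phase. The set is completed by a reaction energy for the chloro member of -47.4 kcal/mol in electronic energy between the separate, relaxed molecules of the two sides at ωB97M-V/def2-TZVP//B3LYP-D3(BJ)/def2-SVP in the gas phase.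

A distance at the saddle point is the next quantity to inspect. C1-C6 joins the unsubstituted end of the diene to the carbon that bears the acetyl group. In rising order of the length of C1-C6 at the transition state: the bromo member, 2.34 Å, and the chloro member, 2.34 Å, and the nitro member, 2.34 Å, about the same; the fluoro member, 2.39 Å.

A measure of bonding comes next: the bond orders are of Wiberg's kind, in the IAO basis, at B3LYP-D3(BJ)/def2-SVP. How far have the two forming bonds come at the saddle point? The transition state is early in all four members. The two forming bonds have made 35% of their change in bond order on average at the transition state of the bromo member, and the two forming bonds have made 34% of their change in bond order on average at the transition state of the fluoro member. The two forming bonds have made 36% of their change in bond order on average at the transition state of the nitro member, and the two forming bonds have made 35% of their change in bond order on average at the transition state of the chloro member. Taking the two bonds of the fluoro member apart, C1-C6 stands at 30% of its change in bond order at the transition state of the fluoro member, and C3-C7 stands at 39% of its change in bond order.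

Evenness of change between the two forming bonds has its own number. The calculation assigns a synchronicity of 0.89 at the transition state of the bromo member and a synchronicity of 0.86 at the transition state of the fluoro member. Beside these stand a synchronicity of 0.90 at the transition state of the nitro member and a synchronicity of 0.89 at the transition state of the chloro member.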